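What does it take for `COC[C@@]1(C)C[C@:4]2(C)[N:7]=[CH:2][C@H:8]1[N:9]=[N:3]2` to lose dinitrogen, and what does the top of that climb look like?

Let us start with what the forecaster had in front of it: the structures, the bonds that change and the question asked. It could see no number from the calculation, neither an energy nor a distance.

So read the drawing as it could. C4 and C8 are the two bridgeheads of a bicyclic skeleton, and three bridges of two atoms each join them. One bridge is the azo unit, N3 and N9. A second is N7 and C2, joined by a double bond. The third is a methylene group and a quaternary carbon that bears a methyl group and a methoxymethyl group. C4 carries a methyl group of its own, and C8 carries one hydrogen. In this step C4-N3 and N9-C8 break, and the azo unit leaves as dinitrogen. C4-N7 rises to a double bond, C8-C2 rises to a double bond, N3-N9 rises to a triple bond, and C2-N7 drops to a single bond. What stays behind is a six-membered ring holding both of those double bonds.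

The forecaster reasoned that the loss of so stable a small molecule should be strongly exergonic. It concluded that the transition state should therefore be early. The forecaster expected both breaking bonds to be stretched at that point and still short of full cleavage. The forecaster reasoned that C4-N3 should lengthen the more readily because the emerging double bond to N7 would stabilise that centre. It expected N9-C8, at the secondary carbon C8, to lag somewhat and stay the shorter of the two. The forecaster also assumed that entropy would favour the release of dinitrogen when it settled on a figure for the barrier.

Now to the calculation. Energies are given in free energy (harmonic, 1 atm) at ωB97M-V/def2-TZVP//B3LYP-D3(BJ)/def2-SVP in the gas phase, unless something else is named, and a barrier is counted from the minimum at the reactant end of the path. For this step it gives a barrier of 9.1 kcal/mol in free energy (harmonic, 1 atm) above the minimum at the reactant end of the path at ωB97M-V/def2-TZVP//B3LYP-D3(BJ)/def2-SVP in the gas phase. The blind forecast of 22.0 kcal/mol for the barrier in free energy (harmonic, 1 atm) above the minimum at the reactant end of the path at ωB97M-V/def2-TZVP//B3LYP-D3(BJ)/def2-SVP in the gas phase was 12.9 kcal/mol too high. Across the whole step the calculation has a reaction energy in free energy (harmonic, 1 atm) between the minima at the two ends of the path at ωB97M-V/def2-TZVP//B3LYP-D3(BJ)/def2-SVP in the gas phase that comes to -45.9 kcal/mol.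

Next comes the geometry at the top. The saddle point has a single imaginary frequency of 497i cm-1. Of the stretching of the two breaking bonds in the imaginary mode, C4-N3 makes up 47%, and of the stretching of the two breaking bonds in the imaginary mode, N9-C8 makes up 53%. The optimised structures have C4-N3 at 1.52 Å at the reactant end of the path and then C4-N3 at 1.82 Å at the transition state. The forecast of 2.10 Å for C4-N3 was 0.28 Å too long. The other breaking bond has N9-C8 at 1.51 Å at the reactant end of the path and then N9-C8 at 1.85 Å at the transition state. The forecast of 1.95 Å for N9-C8 was 0.10 Å too long, which counts as a hit.

Bond orders come next. Bond orders are Wiberg bond orders in the IAO basis and charges are IAO charges, at B3LYP-D3(BJ)/def2-SVP. The saddle point shows a C4-N3 bond order of 0.56 at the transition state and an N9-C8 bond order of 0.57. Around the ring it shows a C4-N7 bond order of 1.25, a C8-C2 bond order of 1.25 and a C2-N7 bond order of 1.58. The departing nitrogen unit has an N3-N9 bond order of 2.33. C4-N3 stands at 39% of its change in bond order, and N9-C8 stands at 40% of its change in bond order. At the transition state, N9-C8 and C4-N3 are about equally far along, with a synchronicity of 0.99 at the transition state. Along the path N9-C8 and C4-N3 change together, and the path runs in one stage. On average the two breaking bonds stand at 40% of their change in bond order at the transition state. The blind forecast that the transition state would be early holds: the saddle point is early.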